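Before any energy is quoted, what do the structures themselves establish? The step as drawn is `CN(C)[C:2](=[S:4])[O:5][CH2:1]/[CH:3]=[CH:9]/c1ccncc1>>CN(C)[C:2]([S:4][C@H:9](c1ccncc1)[CH:3]=[CH2:1])=[O:5]`. C2 carries the dimethylamino group, a doubly bonded S4 and a singly bonded O5. O5 is bonded to C1, a methylene carbon next to C3. C3 is double-bonded to C9, and C9 carries the pyridine ring. S4 and C9 stand at the two ends of a six-atom chain, with C2, O5, C1 and C3 between them. Comparing the two sides, S4-C9 forms and O5-C1 breaks. C2-O5 rises to a double bond and S4-C2 drops to a single bond. C1-C3 rises to a double bond and C3-C9 drops to a single bond. As drawn, from left to right, this step is a [3,3] rearrangement of an O-allylic thiono compound to the S-allylic thiolo compound, drawn as one step.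

What, then, is meant by the barrier of this step? Which kind of energy is it, counted from where, and by which method? Does the figure stay put when one of these choices changes? A number needs its terms stated before it can be trusted. The level is ωB97M-V/def2-TZVP//B3LYP-D3(BJ)/def2-SVP in the gas phase, the energies are given in electronic energy and a barrier is counted from the reactant at its lowest located minimum, unless something else is named. This step's numbers are for its chair transition state. The saddle point carries a 33.4 kcal/mol barrier above the reactant at its lowest located minimum, in electronic energy at ωB97M-V/def2-TZVP//B3LYP-D3(BJ)/def2-SVP in the gas phase.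

Bare electronic energy leaves out vibration, so that is the first thing to check. Zero-point energy is the vibrational energy that a molecule keeps even in its lowest quantum state. With this term included, the calculation arrives at a 31.9 kcal/mol barrier above the reactant at its lowest located minimum, in electronic energy with zero-point energy at ωB97M-V/def2-TZVP//B3LYP-D3(BJ)/def2-SVP in the gas phase. What about enthalpy? The step then has a 31.6 kcal/mol barrier above the reactant at its lowest located minimum, in enthalpy at ωB97M-V/def2-TZVP//B3LYP-D3(BJ)/def2-SVP in the gas phase. A sceptic asks for free energy next, and here the saddle point stands at a 33.0 kcal/mol barrier above the reactant at its lowest located minimum, in free energy (harmonic, 1 atm) at ωB97M-V/def2-TZVP//B3LYP-D3(BJ)/def2-SVP in the gas phase. The low vibrational modes are a separate question, and their treatment yields a 32.6 kcal/mol barrier above the reactant at its lowest located minimum, in free energy (low modes after Grimme, 1 atm) at ωB97M-V/def2-TZVP//B3LYP-D3(BJ)/def2-SVP in the gas phase. One choice within free energy is still open, the standard state. With the other standard state, the harmonic treatment comes to a 33.0 kcal/mol barrier above the reactant at its lowest located minimum, in free energy (harmonic, 1 M) at ωB97M-V/def2-TZVP//B3LYP-D3(BJ)/def2-SVP in the gas phase. The low-mode treatment, on that same standard state, comes to a 32.6 kcal/mol barrier above the reactant at its lowest located minimum, in free energy (low modes after Grimme, 1 M) at ωB97M-V/def2-TZVP//B3LYP-D3(BJ)/def2-SVP in the gas phase.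

Does the figure depend on the method, with the geometries held fixed? On the geometries optimised at B3LYP-D3(BJ)/def2-SVP, the saddle point's and those of the minima on both sides, the barrier in electronic energy above the reactant at its lowest located minimum in the gas phase comes to 27.2 kcal/mol at B3LYP-D3(BJ)/def2-SVP, 31.1 kcal/mol at PBE0-D3(BJ)/def2-SVP, 33.8 kcal/mol at ωB97X-D/def2-TZVP and 33.4 kcal/mol at ωB97M-V/def2-TZVP. What remains to be known is the size of each departure from the level that supplied the geometries. With B3LYP-D3(BJ)/def2-SVP as the reference, PBE0-D3(BJ)/def2-SVP//B3LYP-D3(BJ)/def2-SVP gives a barrier, counted from the reactant at its lowest located minimum, that is 3.9 kcal/mol higher, in electronic energy in the gas phase. Likewise, with B3LYP-D3(BJ)/def2-SVP as the reference, ωB97X-D/def2-TZVP//B3LYP-D3(BJ)/def2-SVP gives a barrier, counted from the reactant at its lowest located minimum, that is 6.6 kcal/mol higher, in electronic energy in the gas phase.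

Where does the step lead? The step closes with a -6.0 kcal/mol reaction energy between the minima at the two ends of the path, in electronic energy at B3LYP-D3(BJ)/def2-SVP in the gas phase. The step also shows a -8.5 kcal/mol reaction energy between the minima at the two ends of the path, in electronic energy at ωB97M-V/def2-TZVP//B3LYP-D3(BJ)/def2-SVP in the gas phase.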